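Two bonds have to break and none has to be made between atoms that were apart, in the reaction `COc1ccc([C:10]2=[C:8](C)[C:5](=[O:1])[C:6](=[O:4])[O:3]2)cc1>>COc1ccc([C:10]([C:8](C)=[C:5]=[O:1])=[O:3])cc1.[C-:6]#[O+:4]`. As drawn, from left to right, this step is a loss of carbon monoxide from a furan-2,3-dione to an alpha-oxoketene. The drawn reactant holds a five-membered ring of O3, C6, C5, C8 and C10. C6 sits in that ring between O3 and C5 and carries O4, while C5 carries O1, C8 a methyl group and C10 the methoxyphenyl group. Once O3-C6 and C6-C5 are cut, C6 leaves with O4 as carbon monoxide, and the five-membered ring is open. In the remaining chain, O3-C10 rises to a double bond, C8-C10 drops to a single bond, and C5-C8 rises to a double bond, while in the carbon monoxide C6-O4 rises to a triple bond.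

The saddle point and the minima on both sides of it were optimised at B3LYP-D3(BJ)/def2-SVP, and every other level here is a single point on those structures. How high is the barrier at the geometry's own level, what does each single point give, and how far does each lie from that first value? What follows is electronic energy at B3LYP-D3(BJ)/def2-SVP in the gas phase wherever nothing else is named, with each barrier counted from the reactant at its lowest located minimum. For this loss of carbon monoxide, the calculation assigns a barrier of 36.8 kcal/mol in electronic energy above the reactant at its lowest located minimum at B3LYP-D3(BJ)/def2-SVP in the gas phase.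

The single points open with a barrier of 43.8 kcal/mol in electronic energy above the reactant at its lowest located minimum at PBE0-D3(BJ)/def2-SVP//B3LYP-D3(BJ)/def2-SVP in the gas phase. The other basis set of that family carries a barrier of 40.6 kcal/mol in electronic energy above the reactant at its lowest located minimum at PBE0-D3(BJ)/def2-TZVP//B3LYP-D3(BJ)/def2-SVP in the gas phase. The next family begins with a barrier of 40.6 kcal/mol in electronic energy above the reactant at its lowest located minimum at ωB97X-D/def2-SVP//B3LYP-D3(BJ)/def2-SVP in the gas phase. Its companion in the other basis set has a barrier of 36.7 kcal/mol in electronic energy above the reactant at its lowest located minimum at ωB97X-D/def2-TZVP//B3LYP-D3(BJ)/def2-SVP in the gas phase. The remaining single point assigns the saddle point a barrier of 34.0 kcal/mol in electronic energy above the reactant at its lowest located minimum at ωB97M-V/def2-TZVP//B3LYP-D3(BJ)/def2-SVP in the gas phase.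

Now the two ends of the step, with the alpha-oxoketene and carbon monoxide apart. The geometry's own level has a reaction energy in electronic energy between the separate, relaxed molecules of the two sides at B3LYP-D3(BJ)/def2-SVP in the gas phase that comes to 26.2 kcal/mol. The first family contributes a reaction energy in electronic energy between the separate, relaxed molecules of the two sides at PBE0-D3(BJ)/def2-SVP//B3LYP-D3(BJ)/def2-SVP in the gas phase that comes to 34.2 kcal/mol, along with a reaction energy in electronic energy between the separate, relaxed molecules of the two sides at PBE0-D3(BJ)/def2-TZVP//B3LYP-D3(BJ)/def2-SVP in the gas phase that comes to 28.5 kcal/mol. The next family contributes a reaction energy in electronic energy between the separate, relaxed molecules of the two sides at ωB97X-D/def2-SVP//B3LYP-D3(BJ)/def2-SVP in the gas phase that comes to 26.8 kcal/mol, along with a reaction energy in electronic energy between the separate, relaxed molecules of the two sides at ωB97X-D/def2-TZVP//B3LYP-D3(BJ)/def2-SVP in the gas phase that comes to 20.0 kcal/mol. The remaining single point has a reaction energy in electronic energy between the separate, relaxed molecules of the two sides at ωB97M-V/def2-TZVP//B3LYP-D3(BJ)/def2-SVP in the gas phase that comes to 17.4 kcal/mol.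

The shifts of the barrier come in the same order of levels. To begin, set against B3LYP-D3(BJ)/def2-SVP, PBE0-D3(BJ)/def2-SVP//B3LYP-D3(BJ)/def2-SVP raises the barrier, counted from the reactant at its lowest located minimum, by 7.0 kcal/mol, both in electronic energy in the gas phase. With the other basis set of that family, set against B3LYP-D3(BJ)/def2-SVP, PBE0-D3(BJ)/def2-TZVP//B3LYP-D3(BJ)/def2-SVP raises the barrier, counted from the reactant at its lowest located minimum, by 3.8 kcal/mol, both in electronic energy in the gas phase. Turning to the next family, set against B3LYP-D3(BJ)/def2-SVP, ωB97X-D/def2-SVP//B3LYP-D3(BJ)/def2-SVP raises the barrier, counted from the reactant at its lowest located minimum, by 3.8 kcal/mol, both in electronic energy in the gas phase. Its companion gives this account: set against B3LYP-D3(BJ)/def2-SVP, ωB97X-D/def2-TZVP//B3LYP-D3(BJ)/def2-SVP moves the barrier, counted from the reactant at its lowest located minimum, by 0.1 kcal/mol, which counts as about the same, both in electronic energy in the gas phase. Finally, set against B3LYP-D3(BJ)/def2-SVP, ωB97M-V/def2-TZVP//B3LYP-D3(BJ)/def2-SVP lowers the barrier, counted from the reactant at its lowest located minimum, by 2.8 kcal/mol, both in electronic energy in the gas phase.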